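`C=C/[CH:1]=[N+:6](/C)[O-:4].CC(=O)OCC[C:5]#[CH:3]`

The ring in which the bonds change has five atoms, C1, N6, O4, C3 and C5, and the reaction as drawn is `C=C/[CH:1]=[N+:6](/C)[O-:4].CC(=O)OCC[C:5]#[CH:3]>>C=C[C@H:1]1[N:6](C)[O:4][CH:3]=[C:5]1CCOC(C)=O`.

As drawn, from left to right, this step is a 1,3-dipolar cycloaddition of a nitrone to an alkyne.

The nitrone `C=C/[CH:1]=[N+:6](/C)[O-:4]` has a vinyl group on C1. C1 is joined by a double bond to N6, which carries a formal positive charge and a methyl group, and O4 is bonded to N6 and carries a formal negative charge. The alkyne `CC(=O)OCC[C:5]#[CH:3]` has C3 as the terminal carbon of its triple bond. C5 is the inner carbon of that bond and bears a two-carbon chain that ends in an acetate ester.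

Two bonds form, C1-C5 and O4-C3, and each joins an end of one partner to an end of the other. C1-N6 drops to a single bond. C5-C3, drawn as a triple bond in the alkyne, is drawn as a double bond in the product `C=C[C@H:1]1[N:6](C)[O:4][CH:3]=[C:5]1CCOC(C)=O`. That product holds a five-membered ring in which N6 is bonded to both O4 and C1, and C1 is a stereocentre.

Two conventions apply from here on. Unless the sentence names something else, read every energy as electronic energy at B3LYP-D3(BJ)/def2-SVP in the gas phase and every barrier as measured from the complex of the two partners. The bond orders are of Wiberg's kind, in the IAO basis.

Where do C1 and C5, and O4 and C3, stand near the start of the stretch in which the bonds change? Once 2% of the stretch of the path in which the bonds change lies behind, the electronic energy at B3LYP-D3(BJ)/def2-SVP in the gas phase has come to 7.9 kcal/mol above the complex of the two partners; C1-C5 measures 2.70 Å (bond order 0.05), O4-C3 measures 2.37 Å (0.08).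

Where does the transition state lie? The transition state lies at 43% of the stretch of the path in which the bonds change. For this saddle point the calculation finds a barrier of 19.4 kcal/mol in electronic energy above the complex of the two partners at B3LYP-D3(BJ)/def2-SVP in the gas phase. Beside it stands a barrier of 21.3 kcal/mol in electronic energy above the complex of the two partners at ωB97M-V/def2-TZVP//B3LYP-D3(BJ)/def2-SVP in the gas phase.

Is this transition state early or late? Early or late is judged here by the bond orders: on average the two forming bonds have come 35% of their way at the transition state (early under 40%, late over 60%), which makes it early; the place on the way, in per cent of the stretch, is a second measure.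

Which of the two new bonds has come further at the transition state? O4-C3 and C1-C5 are about equally far along at the transition state.

The path runs in one stage. Do C1-C5 and O4-C3 change together along it, or one after the other? Along the path O4-C3 and C1-C5 change together.

At what point of the stretch is each new bond half changed? C1-C5 is half changed at 55% of the stretch of the path in which the bonds change, and O4-C3 is half changed at 53% of that stretch.

And once the transition state lies behind, what do C1-C5 and O4-C3 measure? Once 75% of the stretch of the path in which the bonds change lies behind, the electronic energy at B3LYP-D3(BJ)/def2-SVP in the gas phase has come to 0.5 kcal/mol above the complex of the two partners; C1-C5 measures 1.86 Å (bond order 0.74), O4-C3 measures 1.64 Å (0.82).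

At 75% of that stretch the path is not yet at its end: the energy there lies 32.6 kcal/mol above the minimum at the product end of the path. For the step as drawn, the calculation has a -32.1 kcal/mol reaction energy in electronic energy between the minima at the two ends of the path at B3LYP-D3(BJ)/def2-SVP in the gas phase.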